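`CCC(=O)[C:2]#[N+:1][S-:8].FC(F)(F)[N:5]=[CH2:7]`

Two bonds have to be made: C2-N5 and S8-C7. Nothing drawn here is cut outright. C2-N1 is drawn triple on the left and double on the right, and N5-C7 drops to a single bond. A sceptic takes none of this on trust until the atoms are on the table: `CCC(=O)[C:2]#[N+:1][S-:8].FC(F)(F)[N:5]=[CH2:7]>>CCC(=O)[C:2]1=[N:1][S:8][CH2:7][N:5]1C(F)(F)F`.

As drawn, from left to right, this step is a 1,3-dipolar cycloaddition of a nitrile sulfide to an imine.

Read the left side atom by atom. N1 is drawn with a plus sign and S8 with a minus sign. C2 stands at the other end of the triple bond from N1 and bears a carbonyl group with an ethyl chain on it. In the other molecule, N5 bears the trifluoromethyl group and a double bond to C7, a methylene end. On the right, C2 is joined to N1 and N5, S8 to N1 and C7, and N5 to C7, so the chain of atoms closes on itself. The product holds a five-membered ring. N1 stays joined to S8 in the drawing, the carbonyl group stays on C2 and the trifluoromethyl group stays on N5.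

Three matters lie beyond the drawing: the place of the transition state, its height, and the progress of the forming bonds there. The calculation speaks to each, on these terms: unless the sentence names something else, read every energy as electronic energy at B3LYP-D3(BJ)/def2-SVP in the gas phase and every barrier as measured from the complex of the two partners. In the same way, the bond orders are of Wiberg's kind, in the IAO basis and the charges are IAO charges.

How far apart do C2 and N5 stand, and S8 and C7, on the climb? 24% of the way along the stretch of the path in which the bonds change, the electronic energy at B3LYP-D3(BJ)/def2-SVP in the gas phase lies 6.5 kcal/mol above the complex of the two partners; C2-N5 measures 2.35 Å (bond order 0.13), S8-C7 measures 2.71 Å (0.22).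

Where does the transition state lie? The transition state comes at 40% of the stretch of the path in which the bonds change.

And how high is it? The calculation has an 8.1 kcal/mol barrier in electronic energy above the complex of the two partners at B3LYP-D3(BJ)/def2-SVP in the gas phase. Beside that stands an 8.8 kcal/mol barrier in electronic energy above the complex of the two partners at ωB97M-V/def2-TZVP//B3LYP-D3(BJ)/def2-SVP in the gas phase.

How far have the forming bonds C2-N5 and S8-C7 come at that point, taken as a pair? At the transition state the two forming bonds stand, on average, at 30% of their change in bond order; under 40% counts as early and over 60% as late, so it is early; the per cent of the stretch measures something else, the place on the way.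

Along the path the bonds change in one stage.

What distance is left between C2 and N5, and between S8 and C7, beyond the transition state? 98% of the way along the stretch of the path in which the bonds change, the electronic energy at B3LYP-D3(BJ)/def2-SVP in the gas phase lies 24.1 kcal/mol below the complex of the two partners; C2-N5 measures 1.48 Å (bond order 0.96), S8-C7 measures 1.93 Å (0.92). At 98% of that stretch the path is not yet at its end: the energy there lies 3.1 kcal/mol above the minimum at the product end of the path. The step as drawn carries a reaction energy that comes to -27.2 kcal/mol in electronic energy between the minima at the two ends of the path at B3LYP-D3(BJ)/def2-SVP in the gas phase. For steps of this kind the more reliable ωB97M-V/def2-TZVP puts the reaction energy about 11 kcal/mol lower than B3LYP-D3(BJ)/def2-SVP does, which would make it about -38 kcal/mol for this step.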